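In the reaction `CC(C)OC[CH2:2][C:4](=O)[CH:1]=[N+:8]=[N-:6]>>CC(C)OC[CH2:2][CH:1]=[C:4]=O.[N:8]#[N:6]`, the carbonyl carbon C4 is bonded to the methylene carbon C2 and to the diazo carbon C1. The step drawn here, read from left to right, is a Wolff rearrangement. The reactant is a diazoketone. An isopropoxy group sits at one end of its chain, and the oxygen of that group is bonded to a methylene carbon, which is bonded in turn to C2. C2 bears two hydrogens. C1 bears one hydrogen and the diazo group, whose inner nitrogen N8 carries the formal positive charge and whose terminal nitrogen N6 carries the formal negative charge. The product side holds two separate neutral molecules, a ketene and dinitrogen. C2 passes from C4 to C1: C2-C1 is the new bond, and C2-C4 is lost. C1-N8 breaks, and N8 leaves with N6 as dinitrogen. The N8-N6 bond, drawn double in the reactant, is a triple bond in that molecule. C4-C1, a single bond in the reactant, rises to a double bond. In the ketene, C1 is bonded to C2, C4 and one hydrogen, and C4 has two neighbours, C1 and the oxygen, each joined to it by a double bond. Each reaction energy is taken between the separate, relaxed molecules of the two sides; the geometries come from B3LYP-D3(BJ)/def2-SVP and stay the same at both levels; the comparison is of electronic energies in the gas phase. For this step the calculation gives a reaction energy of -32.6 kcal/mol at M06-2X/def2-TZVP and of -34.0 kcal/mol at ωB97M-V/def2-TZVP: the reaction energy shifts by -1.4 kcal/mol. Within the class, over 110 counted steps, shifts run from -1.6 kcal/mol to -1.2 kcal/mol in eight cases of ten, with a median of -1.4 kcal/mol; this step, one of those counted, lies inside that span. With a further step of this class in hand, its reaction energy at M06-2X/def2-TZVP less 1.4 kcal/mol stands for the one at ωB97M-V/def2-TZVP; 0.2 kcal/mol is the margin, as far as that span reaches from the median; what the margin covers is the shift's spread among the counted steps, not the error of either level. On this step -32.6 kcal/mol less 1.4 kcal/mol gives -34.0 kcal/mol, which is the value computed at ωB97M-V/def2-TZVP to the tenth.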